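Two small molecules stand on the left of `[CH3:9][OH:6].CCC[CH:4]=[O:7]>>[CH2:9]=[O:6].CCC[CH2:4][OH:7]`, and what a synthetic chemist reads off them is what sits on the atoms that react. `[CH3:9][OH:6]` is methanol: C9 carries three hydrogens, one of them H9, and its only other neighbour is O6, which carries H6. `CCC[CH:4]=[O:7]` is butanal: C4 is the aldehyde carbon, with a double bond to O7, one hydrogen of its own and a straight propyl chain.

The step drawn here, read from left to right, is an uncatalysed transfer of two hydrogens from an alcohol to a carbonyl group.

Take the alcohol side. C9 is a methyl carbon with no carbon neighbour, so hydrogens and O6 are all that stand on it. O6 is a plain hydroxyl oxygen. On the aldehyde side, the group next to C4 is the methylene end of the propyl chain, and that chain runs on for two further carbons to a methyl end. O7 is a carbonyl oxygen with nothing on it but C4. Neither reacting carbon bears a ring, a halogen or a formal charge, and both molecules are neutral as drawn.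

Now the bookkeeping of the bonds. Two bonds form and two break. H9 passes from carbon to carbon: H9-C9 breaks and H9-C4 forms. H6 passes from oxygen to oxygen: O6-H6 breaks and H6-O7 forms. C9-O6 rises to a double bond, and C4-O7 drops to a single bond. All six changes belong to this one drawn step, and the carbon chain on C4 goes through it untouched, with no carbon-carbon bond made or lost.

The right-hand side reads straight off from that. `[CH2:9]=[O:6]` is formaldehyde: C9 keeps its two remaining hydrogens and has O6 as a carbonyl oxygen. `CCC[CH2:4][OH:7]` is butanol: C4 now carries two hydrogens, the former H9 among them, along with the propyl chain and O7, and O7 carries the former H6. Each side of the arrow holds one alcohol and one aldehyde, and the carbonyl group has moved from the four-carbon molecule to the one-carbon molecule.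

A bond's progress is the share made of its change in Wiberg bond order from end to end of the path; the energies, electronic, in the gas phase, at B3LYP-D3(BJ)/def2-SVP, count from the complex of the two partners. 33.1 kcal/mol up to the saddle point, +9.0 kcal/mol from end to end of the path. The saddle point in numbers: H9-C4 1.35 Å (bond order 0.46), H6-O7 1.16 Å (bond order 0.47), H9-C9 1.34 Å (bond order 0.48) and O6-H6 1.22 Å (bond order 0.40). At the saddle point the four forming and breaking bonds have come 51% of their way on the mean; its class, 125 steps computed alike, has a median of 51%, with eight of ten from 48% to 53%: this step lies inside that span. Of these steps the half with a reaction energy of +6.0 kcal/mol or under has its saddle points at a median of 50%, the other half at 52%: in this class the bonds have come less far at the saddle points of the less uphill steps; this step is of the more uphill half. Three classes computed alike, in the order of their median reaction energies, each with that median and with the median of how far the bonds have come at its saddle points: a diimide reduction of an alkyne, 72 steps: -89.3 kcal/mol, 15%; a [2+2] cycloaddition of two ketenes to a 4-alkylidene beta-lactone (the diketene type), 251 steps: -30.7 kcal/mol, 33%; this step's class, 125 steps: +6.0 kcal/mol, 51%. Eight of ten or more of the steps of this step's class keep within 3 points of its median; allow for as much on a next step of the class; less far the less uphill that next step is.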